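In `CC(=O)/[CH:9]=[N+:2](\C)[CH2-:5].NC(=O)[CH:1]=[CH2:4]>>CC(=O)[C@@H:9]1[N:2](C)[CH2:5][CH2:4][C@H:1]1C(N)=O` the bonds that form are C9-C1 and C5-C4, and C1-C4 drops to a single bond. The step drawn here, read from left to right, is a 1,3-dipolar cycloaddition of an azomethine ylide to an alkene. One partner, `[CH2-:5]/[N+:2](C)=[CH:9]/C(C)=O`, is the azomethine ylide: a chain of three atoms, C9, N2 and C5, with a formal positive charge on N2 and a formal negative charge on C5. C5 is a methylene end, bonded to N2 and two hydrogens. N2 carries a methyl group as its third substituent. C9 is double-bonded to N2 as drawn, holds one hydrogen and bears an acetyl group, so a carbonyl carbon stands directly on this reacting carbon. The other partner, `[CH2:4]=[CH:1]C(N)=O`, is an alkene with two different ends: C4 is a terminal methylene, and C1 holds one hydrogen and a primary carboxamide group, whose carbonyl carbon sits directly on C1. Each partner thus brings one substituted carbon and one methylene end. The new bond C9-C1 joins the carbon with the acetyl group to the carbon with the carboxamide group, and the new bond C5-C4 joins the two methylene ends. No bond breaks outright in this step: every atom of both partners stays in the product. That product, `CC(=O)[C@H:9]1[C@H:1](C(N)=O)[CH2:4][CH2:5][N:2]1C`, holds a saturated ring of five members: N2, C5, C4, C1 and C9. N2 now carries three single bonds, to C5, to C9 and to its methyl group, and the formal charges on N2 and C5 are gone. The acetyl group remains on C9 and the carboxamide group remains on C1, so the two groups stand on neighbouring ring atoms, while C5 and C4 are ring methylenes. C9 and C1 are both stereocentres, each drawn with a definite configuration. The saddle point between the two sides has the exo shape, and the path traced from it runs down to both ends. Energies are electronic, at B3LYP-D3(BJ)/def2-SVP in the gas phase, counted from the complex of the two partners; how far a bond has come means the share made of its change in Wiberg bond order between the path's two ends. 1.8 kcal/mol is the barrier, -43.4 kcal/mol the reaction energy. The saddle point in numbers: C9-C1 2.68 Å (bond order 0.15) and C5-C4 2.27 Å (bond order 0.31). 20%: so far, on the mean, the two forming bonds have come at the saddle point; over 258 steps of the class, computed alike, the median is 27%, and the middle eight tenths run from 20% to 30%: this step lies at the lower edge of that span, within a point of its end. Cut in two at their median reaction energy, -43.0 kcal/mol, these steps stand so: the more downhill half has its saddle points at a median of 26%, the other half at 27%: within a point of each other: in this class the two halves do not part; this step is of the more downhill half. Three classes, computed alike and ordered by their median reaction energies, each with that median and, behind it, the median of how far the bonds have come at its saddle points: this step's own class, 258 steps: -43.0 kcal/mol, 27%; 415 steps of the kind a 1,3-dipolar cycloaddition of a nitrone to an alkene: -20.9 kcal/mol, 39%; 42 steps of the kind a Chugaev elimination: +2.6 kcal/mol, 45%. Eight of ten or more of the steps of this step's class keep within 7 points of its median; allow for as much on a next step of the class. With the geometries unchanged, a better level, ωB97M-V/def2-TZVP, gives this step a reaction energy of -53.5 kcal/mol. At ωB97M-V/def2-TZVP the median reaction energy for this step's class would be about -52 kcal/mol in place of -43.0 kcal/mol.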